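At the reactant end of the path I have two separate molecules, and I start by reading what is drawn. One is the azide `Clc1ccc([N:4]=[N+:6]=[N-:8])cc1`: a chain of three nitrogens, N4, N6 and N8, with N4 on a chlorophenyl ring and the chlorine para to that nitrogen. N6 carries the formal plus charge and N8 the formal minus charge. The other is the alkyne `FC(F)(F)OC[C:2]#[CH:1]`: C1 is the terminal carbon and holds the hydrogen, while C2 holds a methylene group that leads through an oxygen to a trifluoromethyl group.

The whole change as drawn is `Clc1ccc([N:4]=[N+:6]=[N-:8])cc1.FC(F)(F)OC[C:2]#[CH:1]>>FC(F)(F)OC[c:2]1[n:8][n:6][n:4](-c2ccc(Cl)cc2)[cH:1]1`. The step drawn here, read from left to right, is a 1,3-dipolar cycloaddition of an azide to an alkyne. Going by the drawing, two bonds form, N4-C1 and N8-C2. The product `FC(F)(F)OC[c:2]1[cH:1][n:4](-c2ccc(Cl)cc2)[n:6][n:8]1` holds a five-membered ring of three nitrogens and two carbons. In that ring N4 still carries the chlorophenyl group and has C1, with its hydrogen, as a neighbour, and N8 has C2, with the side chain, as a neighbour.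

To read any energy or bond order on this path I need the conventions. Unless the sentence names something else, read every energy as electronic energy at B3LYP-D3(BJ)/def2-SVP in the gas phase and every barrier as measured from the complex of the two partners. Bond orders are Wiberg bond orders in the IAO basis.

The atoms to watch on the way are N4 with C1 and N8 with C2, the two pairs that the drawing joins. Where does the transition state lie? The transition state comes at 31% of the stretch of the path in which the bonds change. Turning to those same pairs, in the calculation 31% of the way along the stretch of the path in which the bonds change, the electronic energy at B3LYP-D3(BJ)/def2-SVP in the gas phase lies 17.3 kcal/mol above the complex of the two partners; N4-C1 measures 2.19 Å (bond order 0.28), N8-C2 measures 2.19 Å (0.29).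

How high is that climb? The climb comes out as a 17.3 kcal/mol barrier above the complex of the two partners, in electronic energy at B3LYP-D3(BJ)/def2-SVP in the gas phase. Beside it stands a 21.5 kcal/mol barrier above the complex of the two partners, in electronic energy at ωB97M-V/def2-TZVP//B3LYP-D3(BJ)/def2-SVP in the gas phase.

How far have the bond changes come at the transition state? Judged by how far the bond changes have come at the transition state, 22% on average (under 40% early, over 60% late), the transition state is early; the per cent of the stretch says where it lies on the way, which is another measure. The path runs in one stage.

I turn now to the other side of the barrier, with the same four atoms, N4, C1, N8 and C2, in view. How do N4-C1 and N8-C2 stand there? 76% of the way along the stretch of the path in which the bonds change, the electronic energy at B3LYP-D3(BJ)/def2-SVP in the gas phase lies 17.7 kcal/mol below the complex of the two partners; N4-C1 measures 1.72 Å (bond order 0.90), N8-C2 measures 1.61 Å (0.98). At 76% of that stretch the path is not yet at its end: the energy there lies 51.4 kcal/mol above the minimum at the product end of the path. The calculation puts the step at a reaction energy of -69.1 kcal/mol between the minima at the two ends of the path, in electronic energy at B3LYP-D3(BJ)/def2-SVP in the gas phase.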